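`CC(=O)O/[CH:8]=[CH:3]\[CH2:1][N:9]=[N+:4]=[N-:2]`

What changes between the two sides of this azide, atom by atom?

Begin at the reacting atoms, where the drawing sets an acetoxy group on C8 and an azide group on C1: `CC(=O)O/[CH:8]=[CH:3]\[CH2:1][N:9]=[N+:4]=[N-:2]>>CC(=O)O[C@H:8]([CH:3]=[CH2:1])[N:2]=[N+:4]=[N-:9]`. As drawn, from left to right, this step is a [3,3]-sigmatropic shift of an allylic azide (Winstein rearrangement).

The reactant is an enol acetate. C8 carries the acetoxy oxygen and one hydrogen and is double-bonded to C3; C3 carries one hydrogen and is joined to the methylene carbon C1, which holds the azide through N9. From carbon outward, that azide reads N9, N4, N2, with the formal positive charge on N4 and the formal negative charge on the terminal atom N2.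

The product is an acetate with a vinyl group. C8 has four different partners: one hydrogen, the acetoxy oxygen, C3 and the azide nitrogen N2, and it is drawn as a stereocentre of one configuration. C3 and C1 make up the vinyl group, with C1 as its methylene end. From carbon outward, the azide now reads N2, N4, N9, and the formal negative charge stands on the terminal atom N9.

On the drawing, N2-C8 forms as a new bond and N9-C1 breaks. C3-C8 drops to a single bond, and C1-C3 rises to a double bond.

All energies are electronic energies in the gas phase; reaction energies are differences between the reactant and the product, each at its lowest located minimum; the geometries come from B3LYP-D3(BJ)/def2-SVP and stay the same at both levels. The reaction energy of this step is -0.2 kcal/mol at M06-2X/def2-TZVP, -1.1 kcal/mol at ωB97M-V/def2-TZVP; that is a shift of -0.9 kcal/mol. Within the class, over 108 counted steps, the median shift is -0.7 kcal/mol, with eight of ten between -1.0 kcal/mol and -0.1 kcal/mol; this step, one of those counted, lies inside that span. With a further step of this class in hand, the reaction energy at ωB97M-V/def2-TZVP is estimated as the one at M06-2X/def2-TZVP less 0.7 kcal/mol, give or take 0.6 kcal/mol, that span's farthest reach from its median; that margin is on the change of level alone. For this step the rule yields -0.2 kcal/mol less 0.7 kcal/mol, that is -0.9 kcal/mol; the value computed at ωB97M-V/def2-TZVP is -1.1 kcal/mol; 0.2 kcal/mol apart, inside the margin.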